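Let me start with what the two paths share. Both leave from a four-membered ring: `N#C[C@@H:3]1[C:9](=O)[CH:6]=[C:5]1C1CC1` on the E-alkene path and `N#C[C@H:3]1[C:9](=O)[CH:6]=[C:5]1C1CC1` on the Z-alkene path. I read the ring atoms off in order: C3, C9, C6, C5. C9 carries the carbonyl oxygen. C3 carries the cyano group and a hydrogen. C5 carries the cyclopropyl group. C6 carries a hydrogen and is double-bonded to C5. The two drawings are mirror images, with opposite handedness at C3, but the hand drawn is arbitrary: either enantiomer can take either path.

Now the change itself. One molecule goes in and one molecule comes out, with the same atoms. I write the E-alkene path down: `N#C[C@@H:3]1[C:9](=O)[CH:6]=[C:5]1C1CC1>>N#C/[CH:3]=[C:5](\C1CC1)[CH:6]=[C:9]=O`. C9-C3 breaks, and that opens the ring. C9-C6 rises to a double bond, and C9 becomes a ketene carbon. C5-C3 rises to a double bond. C6-C5 drops to a single bond. The cyano group and the cyclopropyl ring stay as drawn. The Z-alkene path has the same list of bonds: `N#C[C@H:3]1[C:9](=O)[CH:6]=[C:5]1C1CC1>>N#C/[CH:3]=[C:5](/C1CC1)[CH:6]=[C:9]=O`.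

The bonds give me no fork, then. The fork lies at the C3-C5 double bond of the product. In `N#C/[CH:3]=[C:5](/[CH:6]=[C:9]=O)C1CC1` the cyano group on C3 stands cis to the cyclopropyl group on C5. In `N#C/[CH:3]=[C:5](\[CH:6]=[C:9]=O)C1CC1` the cyano group stands cis to the C6 arm. I have one ring, one set of bond changes and two alkenes.

Three things stay open. How high is the barrier on each path? Where on its path does each saddle point sit? How do the two products compare in energy?

I take the heights now. What follows is electronic energy at ωB97M-V/def2-TZVP on geometries from B3LYP-D3(BJ)/def2-SVP in the gas phase wherever nothing else is named, with each barrier counted from the reactant at its lowest located minimum. For the two transition states of this ring opening, from the E-alkene path to the Z-alkene path the barrier in electronic energy above the reactant at its lowest located minimum at ωB97M-V/def2-TZVP//B3LYP-D3(BJ)/def2-SVP in the gas phase goes up by 3.3 kcal/mol, from 20.4 kcal/mol to 23.7 kcal/mol. On these two barriers, the E-alkene path is favoured over the Z-alkene path, of the paths computed.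

Next I ask what sets the two saddle points apart, one question at a time. I pin down my terms for that: bond orders are Wiberg bond orders in the IAO basis and charges are IAO charges, at B3LYP-D3(BJ)/def2-SVP.

Where does each saddle point stand? I take the E-alkene path: the E-alkene transition state is central. I turn to the Z-alkene path: the Z-alkene transition state is late.

Now the two ends of the breaking bond. C9 and C3 are the atoms that part, and I set their charges side by side across the pair. The two paths are about the same in the charge on C9 and the charge on C3, all at the transition state.

Then the other side of the step. I hold the two relaxed alkenes next to each other, each with its ketene end on C5 through C6. The reaction energy in electronic energy between the separate, relaxed molecules of the two sides at ωB97M-V/def2-TZVP//B3LYP-D3(BJ)/def2-SVP in the gas phase on the E-alkene path, -4.9 kcal/mol, is higher than that on the Z-alkene path, -6.2 kcal/mol.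

One question remains. How do the two barriers read with the method that gave the geometries? The barrier in electronic energy above the reactant at its lowest located minimum at B3LYP-D3(BJ)/def2-SVP in the gas phase on the Z-alkene path, 20.8 kcal/mol, is higher than that on the E-alkene path, 16.7 kcal/mol.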